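Which groups sit on the reacting atoms of `C=C[N:7]=[N+:2]=[N-:4].FC(F)(F)OC[C:5]#[CH:9]>>C=C[n:7]1[n:2][n:4][c:5](COC(F)(F)F)[cH:9]1`? N7 carries the vinyl group at one end of the azide chain, N2 stands in the middle, and N4 stands bare at the other end. Across the triple bond, C9 carries a hydrogen, while C5 carries a methylene linked through oxygen to the trifluoromethyl group.

Which bonds must form? N7-C9 forms and N4-C5 forms, with the vinyl group staying on N7 and the side chain staying on C5. The drawn product has a ring of five atoms. The step drawn here, read from left to right, is a 1,3-dipolar cycloaddition of an azide to an alkyne.

How high should the climb be? The forecaster reasoned that both partners would have to distort from linearity before bonding became favourable. The forecaster expected conjugation at N7 to be partly sacrificed at a small cost. The forecaster judged the side chain on C5 a weak activator that would lower the barrier only marginally.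

How much energy should the step release? The forecaster reasoned that two pi bonds would be traded for two sigma bonds. It expected the new ring to add to that gain.

Now the climb itself. One convention first: unless something else is named, an energy here is an electronic energy at ωB97M-V/def2-TZVP on geometries from B3LYP-D3(BJ)/def2-SVP in the gas phase and a barrier is counted from the separated molecules. The calculation finds a barrier that comes to 18.4 kcal/mol above the separated molecules, in electronic energy at ωB97M-V/def2-TZVP//B3LYP-D3(BJ)/def2-SVP in the gas phase. The blind forecast of 26.0 kcal/mol for the barrier in electronic energy above the separated molecules at ωB97M-V/def2-TZVP//B3LYP-D3(BJ)/def2-SVP in the gas phase came out 7.6 kcal/mol too high.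

What does the kind of energy do to this figure? Next comes a barrier that comes to 19.0 kcal/mol above the separated molecules, in electronic energy with zero-point energy at ωB97M-V/def2-TZVP//B3LYP-D3(BJ)/def2-SVP in the gas phase. After that stands a barrier that comes to 18.7 kcal/mol above the separated molecules, in enthalpy at ωB97M-V/def2-TZVP//B3LYP-D3(BJ)/def2-SVP in the gas phase. The step to free energy brings a barrier that comes to 30.0 kcal/mol above the separated molecules, in free energy (harmonic, 1 atm) at ωB97M-V/def2-TZVP//B3LYP-D3(BJ)/def2-SVP in the gas phase. A different treatment of the low modes gives a barrier that comes to 31.5 kcal/mol above the separated molecules, in free energy (low modes after Grimme, 1 atm) at ωB97M-V/def2-TZVP//B3LYP-D3(BJ)/def2-SVP in the gas phase.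

The standard state of a free energy is the reference concentration or pressure assigned to every species, and for a dissolved species that reference is a fixed molar concentration. With that reference, the harmonic treatment gives a barrier that comes to 28.1 kcal/mol above the separated molecules, in free energy (harmonic, 1 M) at ωB97M-V/def2-TZVP//B3LYP-D3(BJ)/def2-SVP in the gas phase. The low-mode treatment on the same reference gives a barrier that comes to 29.7 kcal/mol above the separated molecules, in free energy (low modes after Grimme, 1 M) at ωB97M-V/def2-TZVP//B3LYP-D3(BJ)/def2-SVP in the gas phase.

Where does the count start? The separated molecules are one zero, and the two partners in contact are the other. From this second zero the calculation reports a barrier that comes to 22.2 kcal/mol above the complex of the two partners, in electronic energy at ωB97M-V/def2-TZVP//B3LYP-D3(BJ)/def2-SVP in the gas phase. The free-energy count from there gives a barrier that comes to 22.9 kcal/mol above the complex of the two partners, in free energy (harmonic, 1 atm) at ωB97M-V/def2-TZVP//B3LYP-D3(BJ)/def2-SVP in the gas phase.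

How far apart do the two zeros lie where the geometries were optimised? Counted from the complex of the two partners the barrier in electronic energy at B3LYP-D3(BJ)/def2-SVP in the gas phase is 5.4 kcal/mol higher than counted from the separated molecules. Keep basis-set superposition in mind: with a double-zeta basis, partners that sit close use each other's basis functions, so the complex and the saddle point both come out a few kcal/mol too low relative to the separated molecules.

Where does the step lead? Its product is `C=Cn1cc(COC(F)(F)F)nn1`. The step has a reaction energy of -74.7 kcal/mol between the separate, relaxed molecules of the two sides, in electronic energy at ωB97M-V/def2-TZVP//B3LYP-D3(BJ)/def2-SVP in the gas phase. The blind forecast of -62.0 kcal/mol for the reaction energy in electronic energy between the separate, relaxed molecules of the two sides at ωB97M-V/def2-TZVP//B3LYP-D3(BJ)/def2-SVP in the gas phase came out 12.7 kcal/mol too high. The path has a reaction energy of -70.3 kcal/mol between the minima at the two ends of the path, in electronic energy at ωB97M-V/def2-TZVP//B3LYP-D3(BJ)/def2-SVP in the gas phase. The same path also carries a reaction energy of -68.7 kcal/mol between the minima at the two ends of the path, in electronic energy at B3LYP-D3(BJ)/def2-SVP in the gas phase.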